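`[OH+]=C([C:4](F)=[CH2:2])[C:8](Cl)=[CH2:5]`

Fluorine on C4 and chlorine on C8 sit on the carbons directly bonded to the two methylene ends, C2 and C5, in the reaction as drawn: `[OH+]=C([C:4](F)=[CH2:2])[C:8](Cl)=[CH2:5]>>OC1=[C:8](Cl)[CH2:5][CH2:2][C+:4]1F`. As drawn, from left to right, this step is a Nazarov cyclisation. The reactant is an acyclic cation, a protonated ketone. Its oxygen bears one hydrogen and the formal positive charge, and the carbonyl carbon carries two alkenyl arms. In one arm, C4 holds the fluorine and is doubly bonded to the methylene carbon C2. In the other, C8 holds the chlorine and is doubly bonded to the methylene carbon C5. The atoms C2, C4, the carbonyl carbon, C8 and C5 make up an unbranched chain of five carbons, and the two halogens and the oxygen are its only substituents other than hydrogen. The chain ends, C2 and C5, each carry two hydrogens and no further group. One bond forms in this step: C2-C5, between the two chain ends. C2-C4 drops to a single bond, and C8-C5 drops to a single bond. No bond breaks. The product contains a new five-membered carbocycle, made up of the five chain carbons. The former carbonyl carbon now bears a hydroxyl group and is doubly bonded to C8, which retains its chlorine. C4 retains its fluorine and now bears the formal positive charge, and C2 and C5 are now ring methylene groups. Gas phase, electronic energies, barriers from the reactant at its lowest located minimum; the geometries come from B3LYP-D3(BJ)/def2-SVP. 19.1 kcal/mol at B3LYP-D3(BJ)/def2-SVP, 17.6 kcal/mol at ωB97M-V/def2-TZVP: this step's barrier moves by -1.5 kcal/mol between the two. Its class, 130 steps computed alike, has a median of -1.2 kcal/mol for that change, with eight of ten from -3.5 kcal/mol to +0.6 kcal/mol: this step lies inside that span. What to allow for on a next step of this class computed alike: 2.3 kcal/mol around the barrier at B3LYP-D3(BJ)/def2-SVP with the class's median added, as in eight of ten or more of these steps. For this step too the sum came within the allowance: 17.9 kcal/mol, 0.3 kcal/mol from its barrier at ωB97M-V/def2-TZVP; without the median added the miss is 1.5 kcal/mol; this step is itself among the 130 steps counted.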